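Which bonds are made and broken in `C/C(CC#N)=[C:6]1/[CH2:3][C:8](=O)[O:7]1>>CC(CC#N)=[C:6]=[CH2:3].O=[C:8]=[O:7]`, and how high is the barrier of the step? As drawn, from left to right, this step is a loss of carbon dioxide from a 4-alkylidene beta-lactone to an allene. C3-C8 and O7-C6 are the two bonds that break, and no bond forms between atoms that were apart in the reactant. The reactant holds a four-membered ring of C6, C3, C8 and O7. C6 is bonded to O7 and C3 inside the ring, and it carries an exocyclic double bond to a carbon that bears a methyl group and a cyanomethyl group. C3 is a methylene group between C6 and C8. C8 is the carbonyl carbon of the lactone, bonded to O7 and doubly bonded to the carbonyl oxygen. O7 is the ring oxygen, bridging C8 and C6. The new features of the products are double bonds. C3-C6 rises to a double bond, which leaves C6 as the central carbon of the allene `[CH2:3]=[C:6]=C(C)CC#N`, with a double bond on each side, and C3 as a terminal methylene. C8-O7 rises to a double bond, which leaves C8 in `O=C=O` with a double bond to each oxygen. Counted from the reactant at its lowest located minimum: electronic energies, gas phase, geometries from B3LYP-D3(BJ)/def2-SVP throughout. At B3LYP-D3(BJ)/def2-SVP this step's barrier is 49.0 kcal/mol, at ωB97M-V/def2-TZVP 52.9 kcal/mol: a move by +3.9 kcal/mol. The 60 steps of its class computed alike show +3.9 kcal/mol in the median for that change, eight of ten between +3.3 kcal/mol and +4.5 kcal/mol: this step lies inside that span. With the median of the class added, the barrier at B3LYP-D3(BJ)/def2-SVP met the one at ωB97M-V/def2-TZVP within 0.6 kcal/mol in eight of ten or more of the counted steps; the same sum and allowance serve for a next step computed alike. With nothing added this step's barriers at B3LYP-D3(BJ)/def2-SVP and at ωB97M-V/def2-TZVP lie 3.9 kcal/mol apart; adding the median gives 52.9 kcal/mol and leaves 0.0 kcal/mol: within the allowance. This step is one of the 60 steps counted.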